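The path begins at the reactant end, before any bond has started to change, with one molecule, `[N-]=[N+]=Nc1ncc(-c2cccc(F)c2)cn1`: a pyrimidine ring that carries an azide group on one carbon and a phenyl ring on the carbon across from it. With the reacting atoms labelled, the whole change reads `Fc1cccc(-c2cn[c:5]([N:2]=[N+:6]=[N-:4])[n:3]c2)c1>>Fc1cccc(-c2cn[c:5]3[n:2][n:6][n:4][n:3]3c2)c1`. As drawn, from left to right, this step is an azide-tetrazole ring closure.

The six atoms of the pyrimidine ring are two nitrogens and four carbons. C5 is the carbon between the two ring nitrogens, and one of these nitrogens is N3. C5 also bears the azide group through N2, the chain nitrogen nearest the ring. The chain runs on from N2 to N6, the central nitrogen with a formal positive charge, and ends at N4, the terminal nitrogen with a formal negative charge. N4 bears no further group. N3 carries no substituent in the reactant: its two ring neighbours are C5 and a ring carbon bearing one hydrogen. The second ring nitrogen beside C5 stays outside the bonds that change. The phenyl ring stands three ring bonds away from C5 and carries a fluorine atom meta to its link with the pyrimidine; neither the phenyl ring nor the fluorine is attached to a labelled atom.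

The one new bond as drawn is N3-N4, which forms between the ring nitrogen and the end of the azide chain. No bond breaks as drawn. With N3-N4 in place, C5, N2, N6, N4 and N3 make up a five-membered tetrazole ring, which shares the edge joining C5 and N3 with the pyrimidine. N3 is then bonded to three ring atoms: C5, N4 and the ring carbon bearing one hydrogen. C5-N2, drawn single in the azide, gains double-bond character in the fused product. N6-N4, the end of the open chain in the reactant, is a bond of the new ring in the product. That product, `Fc1cccc(-c2cnc3nnnn3c2)c1`, is a six-membered ring fused to a five-membered ring, carries no formal charges as drawn, and keeps the fluorinated phenyl ring on the same carbon.

At B3LYP-D3(BJ)/def2-SVP in the gas phase: electronic energies, counted from the minimum at the reactant end of the path; a bond's progress is the share made of its change in Wiberg bond order between the path's two ends. 25.0 kcal/mol up to the saddle point, +6.5 kcal/mol from end to end of the path. The saddle point in numbers: N3-N4 1.93 Å (bond order 0.48). At the saddle point the forming bond has come 39% of its way; its class, 382 steps computed alike, has a median of 36%, with eight of ten from 23% to 39%: this step lies at the upper edge of that span, within a point of its end. Cut in two at their median reaction energy, +0.9 kcal/mol, these steps part so: the half with the lower reaction energies has its saddle points at a median of 25%, the other half at 38%: in this class the bonds have come less far at the saddle points of the steps with the lower reaction energies; this step is of the half with the higher reaction energies. The 87 classes computed alike, cut in three by their median reaction energies: in the most downhill third (-107.9 kcal/mol to -31.5 kcal/mol) the classes' saddle points lie at a median of 27%, in the middle third at 39%, in the third at the uphill end (-9.5 kcal/mol to +39.7 kcal/mol) at 51%; this step's class, at +0.9 kcal/mol, is of the last third; for related steps textbooks know this direction, the more downhill the earlier the saddle point, as the Hammond postulate. In this step's class the bonds have come within 13 points of the class's median in eight of ten or more of the steps: so much to allow for on a next step of the class; less far the lower that next step's reaction energy. At the more reliable ωB97M-V/def2-TZVP the median reaction energy for this step's class would be about -5 kcal/mol in place of +0.9 kcal/mol, so over half of the steps counted for it are downhill, not uphill.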